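Exam question: which number is "the barrier" of this step, and how many correct values can it take?

In `FC(F)[CH2:7][OH:8]`, C7 carries O8 with its H8, a further hydrogen H7 and the difluoromethyl group. In `C[C:5](CF)=[O:9]`, C5 carries the methyl group and the fluoromethyl group and is double-bonded to O9. The whole reaction reads `FC(F)[CH2:7][OH:8].C[C:5](CF)=[O:9]>>FC(F)[CH:7]=[O:8].C[C@H:5](CF)[OH:9]`. As drawn, from left to right, this step is an uncatalysed transfer of two hydrogens from an alcohol to a carbonyl group.

H7 must pass from C7 to C5, and H8 from O8 to O9. So H7-C5 and H8-O9 form, while H7-C7 and O8-H8 break. C7-O8 gains double-bond character and C5-O9 drops to a single bond. How high is the saddle point of this step? To which kind of energy does each value belong, and from which zero is it counted?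

The setting, unless another is named: electronic energy, ωB97M-V/def2-TZVP//B3LYP-D3(BJ)/def2-SVP, the gas phase, with a barrier measured from the separated molecules. On this footing the step has a barrier of 33.8 kcal/mol in electronic energy above the separated molecules at ωB97M-V/def2-TZVP//B3LYP-D3(BJ)/def2-SVP in the gas phase.

Now the kinds of energy, one at a time. The next in line brings a barrier of 31.1 kcal/mol in electronic energy with zero-point energy above the separated molecules at ωB97M-V/def2-TZVP//B3LYP-D3(BJ)/def2-SVP in the gas phase. The enthalpy of activation is the difference in enthalpy between the saddle point and the starting point of the count. For this step the calculation finds a barrier of 30.3 kcal/mol in enthalpy above the separated molecules at ωB97M-V/def2-TZVP//B3LYP-D3(BJ)/def2-SVP in the gas phase. Next stands a barrier of 43.9 kcal/mol in free energy (harmonic, 1 atm) above the separated molecules at ωB97M-V/def2-TZVP//B3LYP-D3(BJ)/def2-SVP in the gas phase. The treatment of the low modes comes after that, and the step then shows a barrier of 44.6 kcal/mol in free energy (low modes after Grimme, 1 atm) above the separated molecules at ωB97M-V/def2-TZVP//B3LYP-D3(BJ)/def2-SVP in the gas phase. A new standard state brings a barrier of 42.0 kcal/mol in free energy (harmonic, 1 M) above the separated molecules at ωB97M-V/def2-TZVP//B3LYP-D3(BJ)/def2-SVP in the gas phase. Its counterpart with the low modes treated is a barrier of 42.7 kcal/mol in free energy (low modes after Grimme, 1 M) above the separated molecules at ωB97M-V/def2-TZVP//B3LYP-D3(BJ)/def2-SVP in the gas phase.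

From where else can the count begin? The two molecules can also start as the complex that they form. This second zero brings a barrier of 41.3 kcal/mol in electronic energy above the complex of the two partners at ωB97M-V/def2-TZVP//B3LYP-D3(BJ)/def2-SVP in the gas phase. Its counterpart for the same zero is a barrier of 40.8 kcal/mol in free energy (harmonic, 1 atm) above the complex of the two partners at ωB97M-V/def2-TZVP//B3LYP-D3(BJ)/def2-SVP in the gas phase. How far apart do the two zeros lie? Counted from the complex of the two partners the barrier in electronic energy at B3LYP-D3(BJ)/def2-SVP in the gas phase is 11.3 kcal/mol higher than counted from the separated molecules. Keep basis-set superposition in mind: with a double-zeta basis, partners that sit close use each other's basis functions, so the complex and the saddle point both come out a few kcal/mol too low relative to the separated molecules.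

Where does the step lead? The path has a reaction energy that comes to 15.2 kcal/mol in electronic energy between the minima at the two ends of the path at ωB97M-V/def2-TZVP//B3LYP-D3(BJ)/def2-SVP in the gas phase. The path also has a reaction energy that comes to 15.4 kcal/mol in electronic energy between the minima at the two ends of the path at B3LYP-D3(BJ)/def2-SVP in the gas phase.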